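How far along its path does the saddle point of this step lie, and where does that stand among steps of its kind?

Let us take it slowly, and begin with the groups at the reacting atoms in the drawing: `[CH:6]#[N+:1][NH-:8].COC(=O)[C:2](NC(C)=O)=[CH2:4]>>COC(=O)[C@:2]1(NC(C)=O)[NH:8][N:1]=[CH:6][CH2:4]1`. On the alkene, C2 carries two groups beside its double bond to C4: an acetylamino group, attached through its nitrogen, and a methyl ester group, attached through its carbonyl carbon. C4 is a bare methylene end, with two hydrogens and no other group. The other partner is a chain of three atoms with no substituent but hydrogen. C6 carries one hydrogen and a triple bond to N1. N1 has a positive formal charge and is bonded to N8. N8 has a negative formal charge and carries one hydrogen.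

The step drawn here, read from left to right, is a 1,3-dipolar cycloaddition of a nitrile imine to an alkene.

Now follow the atoms across the arrow. C6 meets C4, and C6-C4 is a new bond. N8 meets C2, and N8-C2 is a new bond. Those are the two bonds that form, and they join the two ends of the three-atom chain to the two carbons of the alkene. No bond present at the start disappears from the drawing. C6-N1 drops to a double bond, and C4-C2 drops to a single bond. N1-N8 is drawn single on both sides of the arrow. The product carries no formal charges. It holds a ring of five atoms, in the order C2, N8, N1, C6, C4. In that ring C2 has four neighbours other than hydrogen: N8, C4, the acetylamino nitrogen and the ester carbon. N8 keeps its hydrogen, C6 keeps its hydrogen and C4 keeps its two. At the saddle point of the calculation, the reacting atoms C6, N1, N8, C2 and C4 form a ring of five atoms, and the ester carbonyl group is s-trans to the alkene's double bond.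

Energies are electronic, at B3LYP-D3(BJ)/def2-SVP in the gas phase, counted from the complex of the two partners; how far a bond has come means the share made of its change in Wiberg bond order between the path's two ends. The barrier comes to 7.7 kcal/mol, the reaction energy to -45.6 kcal/mol. At the saddle point C6-C4 measures 2.21 Å (bond order 0.29) and N8-C2 measures 2.69 Å (bond order 0.10).

On the mean the two forming bonds have come 19% of their way at the saddle point; the 273 steps of its class computed alike show a median of 23%, eight of ten between 19% and 26%: this step lies at the lower edge of that span, within a point of its end. Cut in two at their median reaction energy, -56.0 kcal/mol, these steps part so: the more downhill half has its saddle points at a median of 22%, the other half at 25%: in this class the bonds have come less far at the saddle points of the more downhill steps; this step is of the less downhill half. Its class beside two others computed alike, in the order of their median reaction energies; each gives that median and the median of how far the bonds have come at the saddle points: this step's own class, 273 steps: -56.0 kcal/mol, 23%; 68 steps of the kind a [2+2] cycloaddition of two ketenes to a cyclobutane-1,3-dione: -27.8 kcal/mol, 39%; 128 steps of the kind a loss of dihydrogen from a five-membered ring (a 1,4-elimination across the ring): +10.1 kcal/mol, 47%. Eight of ten or more of the steps of this step's class keep within 4 points of its median; allow for as much on a next step of the class; less far the more downhill that next step is. For steps much like this one the more reliable ωB97M-V/def2-TZVP puts the reaction energy about 8 kcal/mol lower than B3LYP-D3(BJ)/def2-SVP does, which would make it about -54 kcal/mol for this step. At ωB97M-V/def2-TZVP the median reaction energy for this step's class would be about -63 kcal/mol in place of -56.0 kcal/mol.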